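`C1CC1[C:6]([O:3][CH2:1][CH:4]=[CH2:9])=[S:8]>>C1CC1[C:6](=[O:3])[S:8][CH2:9][CH:4]=[CH2:1]`

`CC(C)[C:6]([O:3][CH2:1][CH:4]=[CH2:9])=[S:8]>>CC(C)[C:6](=[O:3])[S:8][CH2:9][CH:4]=[CH2:1]`

The pair shown is made of two reactions of a single class: from left to right as drawn, a [3,3] rearrangement of an O-allylic thiono compound to the S-allylic thiolo compound, drawn as one step each time.

One group is changed between the two structures: the cyclopropyl member has a cyclopropyl ring where the isopropyl member has an isopropyl group. On the left-hand side of each reaction stands the thiono compound, its allyl chain joined to O3 through C1. On the right-hand side stands the thiolo compound, its allyl chain joined to S8 through C9. For both members, the right-hand side has the new bond S8-C9, and O3-C1 is lost. C6-O3 rises to a double bond, S8-C6 drops to a single bond, C1-C4 rises to a double bond and C4-C9 drops to a single bond. The changed group sits on C6 on both sides, an atom whose bonds change, and C6 is next to O3 and S8.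

Reactants and products keep the structures optimised at B3LYP-D3(BJ)/def2-SVP, at whichever level their energy is computed; a difference of 1.0 kcal/mol or less is too close to call; above that, the lower reaction energy is the more negative or less positive one; the reaction energies compared are electronic ones, for the gas phase; one definition serves both members: right-hand side less left-hand side, taken between the reactant and the product, each at its lowest located minimum.

The cyclopropyl member has a reaction energy of -11.7 kcal/mol at B3LYP-D3(BJ)/def2-SVP, the isopropyl member one of -12.3 kcal/mol; with a difference of 0.6 kcal/mol no lower member is named.

At B3LYP-D3(BJ)/def2-TZVP, -13.8 kcal/mol is computed as the reaction energy of the cyclopropyl member, -15.1 kcal/mol as that of the isopropyl member: the isopropyl member is lower in reaction energy by 1.3 kcal/mol.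

On paper, the isopropyl member's reaction forwards and the cyclopropyl member's backwards add up to an exchange, whose energy is the isopropyl member's reaction energy less the cyclopropyl member's.

As the level changes, the cyclopropyl member's reaction energy shifts by -2.1 kcal/mol, the isopropyl member's by -2.8 kcal/mol; with its sign, the difference is -0.6 kcal/mol before and -1.3 kcal/mol after the change, 0.7 kcal/mol apart.

Within the class (143 counted pairs from 121 reactions), the median sizes are 2.5 kcal/mol for the shift of a reaction energy and 0.4 kcal/mol for the change of a difference; in eight pairs out of ten the change stays at 0.7 kcal/mol or less; a lower member is named at B3LYP-D3(BJ)/def2-SVP in 64 pairs; at B3LYP-D3(BJ)/def2-TZVP that member stays lower in 52, gives way in none, and the call is too close in 12; this pair was itself counted.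

For one more pair from the class, carry the difference at B3LYP-D3(BJ)/def2-SVP over unchanged; eight times out of ten the difference at B3LYP-D3(BJ)/def2-TZVP lies within 0.7 kcal/mol of that; of the 64 ranked pairs the ranking survives in 52; one reaction energy alone shifts by 2.5 kcal/mol in the median, at least double the 0.4 kcal/mol of a difference; whether either level is right in itself, these counts do not say.

For this pair the rule is off by 0.7 kcal/mol, a miss within the 0.7 kcal/mol that covers eight pairs in ten; no ranking can be given at B3LYP-D3(BJ)/def2-SVP; at B3LYP-D3(BJ)/def2-TZVP the isopropyl member is the lower.

How often such an estimate holds was counted on some computed cases of the class; for further cases it may hold less often.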